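Start with the reacting atoms as drawn, in `C=[CH2:8].[H]/N=C(/N)[N:6]=[C:1]=O>>[H]/N=C(/N)[NH:6][C:1](=O)[CH:8]=C`: C8 is a carbon of ethylene, bearing H8, a second hydrogen and a double bond to a methylene end, and N6 and C1 are the nitrogen and the central carbon of an isocyanate group. In this step a carbon-carbon bond forms, a hydrogen-nitrogen bond forms, a carbon-hydrogen bond breaks and a carbon-nitrogen double bond becomes a single bond; the steps of its class, steps that start from two molecules, taken from a public data set and computed anew, all share this pattern of bonds between the same elements. For the class it counts which bonds change and which of them share an atom, nothing else in the molecules; no member has more than 10 non-hydrogen atoms. Note to self: the ethylene partner has no substituent at all, just four hydrogens on its two carbons. In the other molecule, N6 has one further neighbour, an amidine carbon, and that carbon bears an amino group and an imine nitrogen with its own hydrogen. C1 carries the doubly bonded oxygen. H8 is the atom that changes partner: C8-H8 breaks and N6-H8 forms. The carbon skeleton gets its new link where C1-C8 forms, joining the ethylene carbon to the isocyanate carbon. N6-C1 drops to a single bond. At the saddle point the reacting atoms C1, C8, H8 and N6 make a ring of four atoms. What's new in the product: C1 is now a carbonyl carbon bearing a vinyl group, and N6 now bears the former H8. The geometries come from B3LYP-D3(BJ)/def2-SVP; the barriers, electronic energies in the gas phase, count from the separated molecules. Between B3LYP-D3(BJ)/def2-SVP and ωB97M-V/def2-TZVP this step's barrier moves by +4.7 kcal/mol: from 52.8 kcal/mol to 57.5 kcal/mol. Its class, 76 steps computed alike, has a median of +3.7 kcal/mol for that change, with eight of ten from +1.5 kcal/mol to +6.8 kcal/mol: this step lies inside that span. The barrier at ωB97M-V/def2-TZVP of a next step computed alike is estimated by its barrier at B3LYP-D3(BJ)/def2-SVP with the class's median added, give or take 3.1 kcal/mol: eight of ten or more of the counted steps lay inside. Taken as it is, this step's barrier at B3LYP-D3(BJ)/def2-SVP misses the one at ωB97M-V/def2-TZVP by 4.7 kcal/mol; the sum with the median, 56.5 kcal/mol, is 1.0 kcal/mol off, within the allowance. The 76 steps counted include this step.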